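A: Start with what is drawn. The reactant `O[CH:1]1[O:5][C:4]1(O)[OH:2]` holds a ring of three atoms: C1, O5 and C4. C1 carries one hydroxyl group and a hydrogen. C4 carries two hydroxyl groups, and one of them is O2.

B: And the product?

A: `O[CH:1]([OH:2])[C:4](O)=[O:5]`. The ring is gone. C1 now bears two hydroxyl groups, O2 among them, and C4 is the carbon of a carboxylic acid group with O5 as its carbonyl oxygen.

B: Then name the bonds.

A: C1-O5 breaks. C4-O2 breaks. C1-O2 forms. C4-O5 rises to a double bond. The reacting atoms C1, O2, C4 and O5 form a ring of four atoms at the saddle point.

B: What would one make of that from the structures alone?

A: A forecaster who saw only the structures expected the ring bond C1-O5 to stretch first. The forecaster reasoned that the hydroxyl group on C1 would steady positive charge growing there. It reasoned that O5 would then push O2 off C4 while O2 swings over to C1. With the opening of the ring ahead of the shift, the forecaster pictured a single saddle on a path that would run in two stages.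

B: And the place of the saddle, and its height?

A: The forecaster argued that a product lying below the reactant should pull the saddle toward the reactant side, but that the cost of a migrating hydroxyl group should push it back to the middle. The forecaster judged a hydroxyl shift with no proton relay to be expensive, and it guessed the barrier on that reasoning.

B: Good. Now walk the path. Which conventions apply?

A: For the energies, what follows is electronic energy at B3LYP-D3(BJ)/def2-SVP in the gas phase wherever nothing else is named, with each barrier counted from the minimum at the reactant end of the path. For the bonds, bond orders are Wiberg bond orders in the IAO basis.

B: Go to the top of the path and look at all three contacts of the migrating oxygen and the ring oxygen.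

A: There, at 57% of the stretch of the path in which the bonds change the electronic energy at B3LYP-D3(BJ)/def2-SVP in the gas phase is 37.7 kcal/mol above the minimum at the reactant end of the path, with C1-O2 at 2.12 Å (bond order 0.29), C1-O5 at 2.28 Å (0.20), C4-O2 at 1.55 Å (0.66).

B: Where on the path does each bond do its changing?

A: For the ring bond, C1-O5 reaches half of its change at 34% of the stretch of the path in which the bonds change. For the bond that lets O2 go, C4-O2 reaches half of its change at 63% of that stretch. For the new bond, C1-O2 reaches half of its change at 70% of that stretch.

B: So what about the sequence?

A: The blind forecast that C1-O5 would change before C1-O2 along the path holds: along the path C1-O2 lags behind C1-O5.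

B: And does the path show separate phases?

A: On the shape of the path, the forecast that the path would run in two stages does not hold: along the path the bonds change in one stage.

B: The position of the saddle?

A: The forecast that the transition state would be central holds: judged by how far the bond changes have come, the transition state is central.

B: Next look at the product end, at how O2 sits between its two carbons.

A: In the calculation, at 100% of the stretch of the path in which the bonds change the electronic energy at B3LYP-D3(BJ)/def2-SVP in the gas phase is 12.6 kcal/mol below the minimum at the reactant end of the path, with C1-O2 at 1.51 Å (bond order 0.89), C1-O5 at 2.37 Å (0.05), C4-O2 at 2.09 Å (0.08).

B: Now the height.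

A: The path has a barrier in electronic energy above the minimum at the reactant end of the path at B3LYP-D3(BJ)/def2-SVP in the gas phase that comes to 37.7 kcal/mol. A single-point energy on the same geometries yields a barrier in electronic energy above the minimum at the reactant end of the path at ωB97M-V/def2-TZVP//B3LYP-D3(BJ)/def2-SVP in the gas phase that comes to 39.5 kcal/mol.

B: Which leaves the number put forward from the structures.

A: As to the height, the blind forecast of 32.0 kcal/mol for the barrier in electronic energy above the minimum at the reactant end of the path at B3LYP-D3(BJ)/def2-SVP in the gas phase came out 5.7 kcal/mol too low.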